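Question: how far along its path does the saddle point of the step below lie, how does that go with the reaction energy, and does this step go with its class?

The reactant `C[N+:3]([CH-:6][C:9](OC(F)(F)F)=[CH2:4])=[CH2:1]` bears a methyl group on N3 and a trifluoromethoxy group, bonded through its oxygen, on C9. C1 and C4 are methylene ends, each carrying two hydrogens and no other group. C6 carries one hydrogen and stands between N3 and C9. Counted along the bonds, the methyl carbon is one bond from N3 and two from both C1 and C6, while the oxygen of the trifluoromethoxy group is one bond from C9 and two from both C6 and C4. As drawn, N3 has a formal positive charge and C6 a formal negative charge. C1 is joined to N3 by a double bond, and C4 is joined to C9 by a double bond. The chain of reacting atoms runs C1, N3, C6, C9, C4, so the two methylene ends stand at its two termini. The product is `C[N:3]1[CH:6]=[C:9](OC(F)(F)F)[CH2:4][CH2:1]1`, a neutral molecule with a five-membered ring of one nitrogen atom and four carbon atoms.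

The step drawn here, read from left to right, is a 1,5-electrocyclisation of a C-vinyl azomethine ylide.

Setting the two structures side by side gives four bond changes. C1-C4 forms, and it is the one new bond of the step. N3-C1 drops to a single bond. C9-C4 drops to a single bond. C6-C9 rises to a double bond. Each pair of atoms joined in the reactant stays joined in the product, so nothing breaks outright, and the two formal charges are gone. Going round the ring of the product from N3, one meets C1, C4, C9 and C6, and C6 is bonded to N3 again. The methyl group stays on N3, which is now the ring nitrogen. The trifluoromethoxy group stays on C9, which is now a doubly bonded ring carbon, and C6 keeps its one hydrogen. C1 and C4 are now two neighbouring methylene groups of the ring, each still with its two hydrogens. How far has C1-C4 come at the saddle point?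

Counted from the minimum at the reactant end of the path, the energies are electronic, at B3LYP-D3(BJ)/def2-SVP in the gas phase; how far a bond has come is measured by the share made of its change in Wiberg bond order from end to end of the path. The step has a barrier of 10.8 kcal/mol and a reaction energy of -35.1 kcal/mol. The saddle point has C1-C4 at 2.43 Å (bond order 0.43). 33%: so far the forming bond has come at the saddle point; over 95 steps of the class, computed alike, the median is 31%, and the middle eight tenths run from 30% to 33%: this step lies at the upper edge of that span, within a point of its end. Up to a reaction energy of -40.9 kcal/mol, their median, these steps make up the more downhill half, with saddle points at a median of 31%; the other half at 32%: within a point of each other: in this class the two halves do not part; this step is of the less downhill half. Three classes, computed alike and ordered by their median reaction energies, each with that median and, behind it, the median of how far the bonds have come at its saddle points: this step's class, 95 steps: -40.9 kcal/mol, 31%; a ring closure of an N-acyl nitrile imine to a 1,3,4-oxadiazole, 97 steps: -31.8 kcal/mol, 16%; a [1,7]-sigmatropic hydrogen shift, 344 steps: -0.8 kcal/mol, 50%. Within 2 points of the median of this step's class: there lie eight of ten or more of its steps, and so much a next step of the class has to allow for. At the more reliable ωB97M-V/def2-TZVP the median reaction energy for the ring closure of an N-acyl nitrile imine to a 1,3,4-oxadiazole would be about -41 kcal/mol in place of -31.8 kcal/mol.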